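`CC1C[C:8](C)(O)[C:6]1=O.[OH2:9]`

A hydroxyl group and a methyl group sit on C8, and a carbonyl oxygen sits on C6, in the reaction `CC1C[C:8](C)(O)[C:6]1=O.[OH2:9]>>CC(C[CH:8](C)O)[C:6](=O)[OH:9]`. What changes in this step is this: a carbon-hydrogen bond forms, a carbon-oxygen bond forms, a carbon-carbon bond breaks and a hydrogen-oxygen bond breaks; the class of this step holds steps that start from two molecules, taken from a public data set and computed anew, that share one pattern of such changes with it. The sorting looks at the changing bonds and at which of them share an atom, at nothing beyond in the molecules; the members hold up to 10 non-hydrogen atoms. The ketone `CC1C[C:8](C)(O)[C:6]1=O` is a cyclobutanone: its ring of four carbons holds C6 and C8 as neighbours, and the other two ring positions are a methylene group bonded to C8 and a methine carbon, bearing a methyl group, bonded to C6. As drawn, C8 carries four bonds to non-hydrogen atoms: to C6, the methylene carbon, the methyl carbon and the hydroxyl oxygen. The partner `[OH2:9]` is water, the source of O9 and H9. The ring bond C8-C6 breaks and the O9-H9 bond breaks. C6-O9 forms, which places the oxygen of water on C6, and C8-H9 forms on the carbon that bears the hydroxyl group. At the saddle point C8, C6, O9 and H9 form a ring of four atoms. The product `C[CH:8](O)CC(C)[C:6](=O)[OH:9]` is an open chain: C6 is now the carbon of a carboxylic acid group, and C8 is a secondary alcohol carbon bearing the former H9. Counted from the separated molecules: electronic energies, gas phase, geometries from B3LYP-D3(BJ)/def2-SVP throughout. The barrier of this step: 58.0 kcal/mol at M06-2X/def2-TZVP; 57.6 kcal/mol at ωB97M-V/def2-TZVP; the move, -0.4 kcal/mol. Among the 69 steps of its class computed alike the median move is -0.3 kcal/mol; between -1.3 kcal/mol and +0.2 kcal/mol lie eight of ten: this step lies inside that span. The class's median move is small, -0.3 kcal/mol, so it is the allowance that counts; for a next step of this class computed alike, add the class's median to its barrier at M06-2X/def2-TZVP and allow 1.0 kcal/mol either way for the barrier at ωB97M-V/def2-TZVP: it held in eight of ten or more of these steps. With nothing added this step's barriers at M06-2X/def2-TZVP and at ωB97M-V/def2-TZVP lie 0.4 kcal/mol apart; once the median is added the distance is 0.1 kcal/mol (the sum: 57.7 kcal/mol): within the allowance. The 69 steps counted include this step.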